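`C[N+:4](C)([O-:8])[CH2:6]/[CH:3]=[CH:7]/c1ccccc1>>C[N:4](C)[O:8][C@H:7](c1ccccc1)[CH:3]=[CH2:6]`

`C[N+:4](C)([O-:8])[CH2:6]/[CH:3]=[CH:7]/C1CC1>>C[N:4](C)[O:8][C@@H:7](C1CC1)[CH:3]=[CH2:6]`

Read from left to right, both reactions drawn here are of one class: each is a [2,3]-Meisenheimer rearrangement of an allylic amine oxide.

The single change between the two structures is the group on C7: a phenyl ring in the phenyl member, a cyclopropyl ring in the cyclopropyl member. The phenyl ring has six carbon atoms and the cyclopropyl ring has three. In both members the reactant is an amine oxide. N4 carries the formal positive charge and bears two methyl groups, the formally negative O8 and the allylic carbon C6. C6 is a methylene group joined to C3, and C3 is doubly bonded to C7. The reacting atoms thus run O8, N4, C6, C3, C7 along one chain. In each reaction C7-O8 forms and C6-N4 breaks. C3-C6 rises to a double bond and C7-C3 drops to a single bond. The varied group is attached directly to C7, an atom that takes up a new bond in the reaction, and it is one atom away from C3. Each product keeps O8 attached to N4, now a neutral nitrogen with its two methyl groups. C7 is a stereocentre in each product, bearing hydrogen, O8, C3 and the varied group, and C3 and C6 make up a terminal vinyl group.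

The zero of both barriers is the reactant at its lowest located minimum; each structure is the one optimised in the gas phase, with the solvent model added by a single-point calculation; two barriers that lie 1.0 kcal/mol or less apart count as too close to call; the numbers compared are electronic energies at B3LYP-D3(BJ)/def2-SVP. In the gas phase one finds a barrier of 10.7 kcal/mol for the phenyl member and of 9.9 kcal/mol for the cyclopropyl member; the gap, 0.8 kcal/mol, is too close to call. The phenyl member's barrier stands at 16.1 kcal/mol and the cyclopropyl member's at 14.9 kcal/mol in a conductor-like polarizable continuum model of acetonitrile; between the two lies a gap of 1.2 kcal/mol, the cyclopropyl member being the lower. Set against the gas phase, the conductor-like model of acetonitrile moves the phenyl member's barrier by +5.4 kcal/mol and the cyclopropyl member's by +5.0 kcal/mol: the gap (the cyclopropyl member's barrier less the phenyl member's) goes from -0.8 kcal/mol to -1.2 kcal/mol and so moves by 0.4 kcal/mol. Taking the counted pairs of the class together, 128 pairs of 81 reactions, a single barrier moves by a median of 4.5 kcal/mol, the gap of a pair by a median of 0.8 kcal/mol, signs left aside; eight of ten gaps stay within 1.3 kcal/mol; 64 of the pairs have a gap that is called in the gas phase: in the conductor-like model of acetonitrile the order is kept in 56 of these, turned round in none and too close to call in 8; the class's count takes in this pair too. For a further pair of this class, carry the gap over from the gas phase to the conductor-like model of acetonitrile unchanged and allow 1.3 kcal/mol, which covers eight cases of ten; the barriers themselves move at least twice as far: 4.5 kcal/mol in the median against 0.8 kcal/mol; the 1.3 kcal/mol comes from the spread of the gaps' moves and says nothing of the error of the continuum model. Here the gap moves by 0.4 kcal/mol, which is within the allowance of 1.3 kcal/mol; too close to call in the gas phase, the pair's order is called in the conductor-like model of acetonitrile: the cyclopropyl member has the lower barrier.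

How often such an estimate holds was counted on some computed cases of the class; for further cases it may hold less often.

The gas-phase barriers are better taken from ωB97M-V/def2-TZVP, which on the same geometries gives 22.5 kcal/mol for the phenyl member and 20.1 kcal/mol for the cyclopropyl member. By those values the cyclopropyl member has the lower barrier.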